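`C[CH:7]=[C:8]=O.C[Si](C)(C)OC[CH:9]=[O:3]>>C[Si](C)(C)OC[C@@H:9]1[C@H:7](C)[C:8](=O)[O:3]1`

`O=[C:8]=[CH:7]F.C[Si](C)(C)OC[CH:9]=[O:3]>>C[Si](C)(C)OC[C@H:9]1[C@@H:7](F)[C:8](=O)[O:3]1`

The pair shown is made of two reactions of a single class: from left to right as drawn, a [2+2] cycloaddition of a ketene with a carbonyl compound to a beta-lactone each time.

One swap between the two drawings: the methyl member has a methyl group on C7 where the fluoro member has a fluoro group. Left-hand side, each reaction: two separate molecules. One is the ketene, with C7 double-bonded to C8 and C8 double-bonded to its oxygen. The other is the carbonyl compound, identical in the two members, with C9 double-bonded to O3 and, on C9, a methylene carbon that carries the silyl ether oxygen. Right-hand side, each reaction: one molecule, a beta-lactone with a four-membered ring. Ring path, for my own use: C7 to C8 to O3 to C9 and back to C7. Two bonds are new, the same two in each member: C7-C9 forms, and C8-O3 forms. Two double bonds are gone as such: C7-C8 drops to a single bond, and C9-O3 drops to a single bond. Now the changed group. On the left-hand side it stands on C7, the end carbon of the ketene; on the right-hand side it stands on C7 again, now a ring carbon bonded to C8 and C9. So on each side it sits directly on an atom whose bonds change.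

Either member's reaction energy is a difference between the separate, relaxed molecules of the two sides: right-hand side less left-hand side; the structures of reactants and products were optimised once, at B3LYP-D3(BJ)/def2-SVP, and both levels use them; only the level changes; the reaction energies stay electronic and in the gas phase; lower means further towards the negative; at 1.0 kcal/mol or less apart, two reaction energies are too close to call. At B3LYP-D3(BJ)/def2-SVP the reaction energy of the methyl member is -38.9 kcal/mol and that of the fluoro member -47.7 kcal/mol; the two differ by 8.8 kcal/mol, with the fluoro member the lower. For the reaction energy at ωB97M-V/def2-TZVP the calculation returns -37.1 kcal/mol for the methyl member and -46.4 kcal/mol for the fluoro member: a difference of 9.3 kcal/mol, and the fluoro member lies lower. On paper, the fluoro member's reaction forwards and the methyl member's backwards add up to an exchange, whose energy is the fluoro member's reaction energy less the methyl member's. The step from B3LYP-D3(BJ)/def2-SVP to ωB97M-V/def2-TZVP changes the reaction energy of the methyl member by +1.8 kcal/mol and that of the fluoro member by +1.3 kcal/mol; the difference reads -8.8 kcal/mol at B3LYP-D3(BJ)/def2-SVP and -9.3 kcal/mol at ωB97M-V/def2-TZVP and so changes by 0.5 kcal/mol. For 461 pairs from 357 reactions of the class, the median sizes are 0.8 kcal/mol for the shift of a reaction energy and 0.4 kcal/mol for the change of a difference; in eight pairs out of ten the change stays at 0.9 kcal/mol or less; for the 393 pairs that can be ranked at B3LYP-D3(BJ)/def2-SVP, the ranking at ωB97M-V/def2-TZVP is the same in 382, reversed in none and too close to call in 11; this pair is part of that count. For one more pair from the class, estimate the difference at ωB97M-V/def2-TZVP by the one at B3LYP-D3(BJ)/def2-SVP; eight times out of ten the two lie within 0.9 kcal/mol; of the 393 ranked pairs the ranking survives in 382; single reaction energies are shifted at least twice as much, 0.8 kcal/mol against 0.4 kcal/mol in the median; the counts compare one setting with the other and give no verdict on either level. Carried over unchanged, this pair's difference would be off by 0.5 kcal/mol, within the 0.9 kcal/mol allowed; at B3LYP-D3(BJ)/def2-SVP as at ωB97M-V/def2-TZVP, the lower reaction energy belongs to the fluoro member.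

How often such an estimate holds was counted on some computed cases of the class; for further cases it may hold less often.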